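The step as drawn is `O=[c:1]1[o:3][n:5][c:7](-[c:8]2cccnc2)[o:9]1>>O=[C:1]=[O:3].c1cnc[c:8]([N:5]=[C:7]=[O:9])c1`. The reactant `O=[c:1]1[o:3][n:5][c:7](-[c:8]2cccnc2)[o:9]1` is a ring of five atoms, C1, O3, N5, C7 and O9, closed from O9 back to C1. C1 bears an exocyclic carbonyl oxygen besides the two ring oxygens O3 and O9, which gives it three oxygen neighbours. C7 bears the pyridine ring through C8, and its other two neighbours are N5 and O9. N5 bears no substituent of its own: its neighbours are O3 and C7. C8 is a ring carbon of that pyridine, flanked by two ring carbons that each carry a hydrogen. The pyridine nitrogen stands one carbon away from C8, and the pyridine carries no other substituent. The two products are carbon dioxide, `O=C=O`, and `[O:9]=[C:7]=[N:5][c:8]1cccnc1`, in which the pyridine ring stands on N5.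

The step drawn here, read from left to right, is a loss of carbon dioxide from a dioxazolone to an isocyanate (the Lossen type).

Three drawn bonds break in this step and one forms. C8-C7 breaks, which detaches the pyridine ring from C7. C8-N5 forms, so the same ring ends up on N5, the atom next to its old point of attachment. N5-O3 breaks, and C1-O9 breaks as well. These are two of the five bonds of the ring drawn in the reactant, and their loss divides it into two fragments. One fragment holds C1, O3 and the exocyclic oxygen. In it, O3-C1 rises to a double bond, and the fragment leaves as carbon dioxide, with C1 now bonded to two oxygens. The other fragment holds N5, C7 and O9. In it, C7-O9 rises to a double bond, and C7 ends with two neighbours, N5 and O9. N5 keeps its bond to C7 and exchanges O3 for C8 as its second neighbour. The drawing fixes which bonds differ between the two ends of the step and leaves open how far each has gone at any point between them. One molecule goes in, and two come out.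

A bond's progress is the share made of its change in Wiberg bond order from end to end of the path; the energies, electronic, in the gas phase, at B3LYP-D3(BJ)/def2-SVP, count from the minimum at the reactant end of the path. 42.2 kcal/mol is the barrier, -46.6 kcal/mol the reaction energy. The saddle point in numbers: C8-N5 2.16 Å (bond order 0.16), C8-C7 1.53 Å (bond order 0.85), N5-O3 1.92 Å (bond order 0.36) and C1-O9 2.16 Å (bond order 0.18). The 65 steps of its class, computed alike, have a median of 45% for how far the four forming and breaking bonds have come at the saddle point, and eight of ten lie between 44% and 46%; here it is 45% on the mean: this step lies at that median. These steps split at their median reaction energy, -46.0 kcal/mol: the more downhill half has its saddle points at a median of 45%, the other half at 46%: in this class the two halves do not part clearly; this step is of the more downhill half. Three classes, computed alike and ordered by their median reaction energies, each with that median and, behind it, the median of how far the bonds have come at its saddle points: this step's own class, 65 steps: -46.0 kcal/mol, 45%; 45 steps of the kind a 1,3-dipolar cycloaddition of an azimine to an alkene: -26.9 kcal/mol, 39%; 32 steps of the kind a [2+2] cycloreversion of a cyclobutanone to a ketene and an alkene: +22.7 kcal/mol, 52%.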